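A: Begin with what sits next to the metal in this step: `[Pd:4]([C@@H:5]([CH2:3]c1cccc(CNC(=O)[C@@H]2CN(C)C(N2C)=O)c1Cl)C(=O)OC)(<-[P:6](c1c(cccc1)-c1c(OC)cccc1OC)(C1CCCCC1)C1CCCCC1)[Cl:1]>>[PdH:4]<-1([Cl:1])(<-[CH:5](=[CH:3]1c1cccc(c1Cl)CNC([C@H]1N(C(=O)N(C)C1)C)=O)C(=O)OC)<-[P:6](C1CCCCC1)(C1CCCCC1)c1c(-c2c(OC)cccc2OC)cccc1`.

B: The ligands of Pd4 at the start include a dimethoxybiphenylyl dicyclohexylphosphine and chloride. The third group on Pd4 is C5, which carries a methyl ester and is bonded to C3, and C3 bears a benzene ring with a chlorine on the neighbouring ring carbon. That ring also carries a side chain ending in a cyclic urea.

A: What takes place, and how was it computed?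

B: The step is a beta-hydride elimination at palladium. In the drawing Pd4-H3 forms while C3-H3 breaks; C3 joins Pd4 as part of the bound alkene. OrbMol v2 (a neural network potential) provided energies and coordinates.

A: Is anything already touching at the start?

B: It is not drawn, but at the start H3 and C3 are already held by Pd4, an agostic contact.

A: Where do the groups end up?

B: At the start C5 stands across Pd4 from P6, at the end the former H3 from Cl1; rearranged forms were left out. The bound alkene ends with its two groups on opposite sides of the double bond.

A: A forecast came first, made with a note on the starting form, the drawing and the kind of step, and no number. Retell its reasoning.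

B: The forecaster reasoned that the starting form was an agostic complex with the four-centre arrangement nearly assembled, and judged that the hydrogen only had to slide from carbon to metal, leaving a small barrier. It took the bulky phosphine to keep the metal low-coordinate, perhaps with help from the dimethoxyaryl ring. It thought that C5 opposite the strong donor P6 weakened Pd4-C5, and that chloride opposite the incoming H3 suited a forming hydride. It counted the ester on C5 as a cost, firming the metal-carbon bond and giving an electron-poor alkene that held on less well. It then set against that the aryl group on C3, which made that carbon benzylic and the alkene conjugated, and it dismissed the ortho chlorine as a minor twist. It committed to a small barrier and a saddle fairly late in bond terms, with Pd4-H3 already near a true hydride, a little longer than in the product, and C3-H3 stretched well past its agostic value.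

A: Now the calculation. What did the hydrogen do?

B: C3-H3 passes from 1.22 Å in the starting form to 1.65 Å at the top of the barrier. Pd4-H3 is 1.55 Å at the top of the barrier and 1.52 Å in the final form.

A: How did the two forecast lengths fare?

B: The guess for Pd4-H3 in the transition state, 1.64 Å, proved 0.09 Å too long. The guess for C3-H3 at the saddle, 1.42 Å, came out 0.23 Å too short.

A: And the other contacts on the metal?

B: Pd4-C3 moves from 2.29 Å in the starting form to 2.25 Å at the top of the barrier. Pd4-C5 goes from 2.04 Å through 2.15 Å at the top of the barrier to 2.33 Å. At the top of the barrier Pd4-P6 measures 2.35 Å; it is 2.41 Å in the starting form and 2.28 Å in the final form. At the top of the barrier Pd4-Cl1 is 2.38 Å; it is 2.32 Å in the starting form and 2.42 Å in the final form.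

A: What about the carbon pair and the moving hydrogen's angle?

B: At the top of the barrier C5-C3 measures 1.41 Å; it is 1.47 Å in the starting form and 1.36 Å in the final form. The angle C3-H3-Pd4 runs from 89° at the top of the barrier to 72° in the final form.

A: Which level stands behind the energies?

B: OrbMol v2 was fitted to ωB97M-V/def2-TZVPD, and a small network taught at that level on like steps corrected its electronic energies.

A: Counted from where, and what does the step cost?

B: Energies are gas-phase electronic energy, counted from the starting form. The step needs a climb of 3.3 kcal/mol to the saddle point. One starting conformer underlies the barrier. For the barrier the forecast came to 6.0 kcal/mol, 2.7 kcal/mol too high.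

A: And the end of the step?

B: The end lies at -0.2 kcal/mol against the start, which counts as level. Zero-point energy is missing from the electronic energies, while a hydrogen moves in this step. The other steps of the cycle were left out.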